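Which groups sit on the reacting atoms of this reactant? The drawing holds the answer: `Clc1ccccc1[C@@:6]12[CH:2]=[CH:1][C@@H:5]([CH:4]=[CH:9]1)[CH2:7][CH2:10]2>>Clc1ccccc1-[c:6]1[cH:2][cH:1][cH:5][cH:4][cH:9]1.[CH2:7]=[CH2:10]`. The step drawn here, read from left to right, is a retro-Diels-Alder loss of an alkene from a bicyclooctadiene to an arene.

C6 is a bridgehead carbon and bears an ortho-chlorophenyl group and no hydrogen. The chlorine stands on the aryl ring carbon next to the one joined to C6. C5 is the opposite bridgehead and bears one hydrogen. C7 and C10 are methylene carbons with two hydrogens each; C7 stands on C5, and C10 stands on C6. C1, C2, C4 and C9 each bear one hydrogen.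

What links the two bridgeheads? Three bridges of two carbons each do. C2 and C1 form one bridge with a double bond between them, C9 and C4 form a second with a double bond, and C10 and C7 form a third with a single bond. C2 and C9 stand on C6, while C1 and C4 stand on C5. Any two bridges close a six-membered ring with the bridgeheads.

Which bonds break? C6-C10 and C5-C7 break, and these two tie the saturated bridge to the bridgeheads. Its two carbons leave as ethene, and C7-C10 rises to a double bond.

What becomes of the other six carbons? C6, C2, C1, C5, C4 and C9 make up the new arene ring of `Clc1ccccc1-[c:6]1[cH:2][cH:1][cH:5][cH:4][cH:9]1`. C6-C2, C6-C9, C1-C5 and C5-C4, drawn single in the reactant, gain double-bond character. C2-C1 and C4-C9, drawn double in the reactant, give up double-bond character.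

A solvent model enters by single points alone, on the geometries optimised in the gas phase; barriers are heights above the reactant at its lowest located minimum; every barrier here is an electronic energy at B3LYP-D3(BJ)/def2-SVP. In the gas phase this step's barrier is 29.0 kcal/mol; in a conductor-like polarizable continuum model of acetonitrile it is 28.5 kcal/mol, a shift of -0.5 kcal/mol with the change of medium. Looking at all 158 counted steps of this class, a median shift of -0.7 kcal/mol is found, and a span of -1.2 kcal/mol to -0.1 kcal/mol for eight of ten; this step is one of the counted; it lies within that span. Should a further step of the class come up, the estimate of the barrier in the conductor-like model of acetonitrile is the value in the gas phase less 0.7 kcal/mol; that estimate has a margin of 0.6 kcal/mol (so far does the span reach from its median); the margin takes up the spread of the shift: how near a continuum model comes to a real solvent is another matter; more than half of the median shift is margin here (0.6 kcal/mol of 0.7 kcal/mol): the direction carries to a further step, the size much less so. This step's barrier by the rule is 29.0 kcal/mol less 0.7 kcal/mol, which is 28.3 kcal/mol; computed in the conductor-like model of acetonitrile, the barrier is 28.5 kcal/mol, and that leaves 0.2 kcal/mol, inside the margin; without the 0.7 kcal/mol of the rule the gap is 0.5 kcal/mol.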